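Start with the groups that sit on the reacting atoms in `CS[C:1]([O:8][CH2:9][C:5](c1ncco1)=[CH2:2])=[S:6]>>CS[C:1](=[O:8])[S:6][CH2:2][C:5](c1ncco1)=[CH2:9]`. As drawn, from left to right, this step is a [3,3] rearrangement of an O-allylic thiono compound to the S-allylic thiolo compound, drawn as one step. What do you have on the left? C1 is a thiocarbonyl carbon: it carries the double-bonded S6, the single-bonded O8 and a methylthio group. O8 is bonded to the methylene carbon C9, and C9 is joined to C5, an alkene carbon. C5 bears two further partners: the terminal methylene carbon C2, through a double bond, and a five-membered ring with one nitrogen and one oxygen, attached through the ring carbon that lies between those two atoms. And what do you have on the right? C1 is now a carbonyl carbon, with the double-bonded O8, the single-bonded S6 and the methylthio group. S6 is bonded to C2, now a methylene carbon with a single bond to C5, and C9 is the terminal methylene carbon of the alkene. Which bonds are new, and which are gone? S6-C2 forms and O8-C9 breaks. C1-O8 rises to a double bond and S6-C1 drops to a single bond. C9-C5 rises to a double bond and C5-C2 drops to a single bond. By reaction energy is meant the difference between the reactant and the product, each at its lowest located minimum; all energies are electronic energies in the gas phase; the geometries come from B3LYP-D3(BJ)/def2-SVP and stay the same at both levels. This step's reaction energy reads -15.3 kcal/mol at M06-2X/def2-TZVP and -16.4 kcal/mol at ωB97M-V/def2-TZVP; that is a shift of -1.1 kcal/mol. Among the 344 steps counted for this class, the same change of level shifts the reaction energy by -1.4 kcal/mol in the median, by -1.8 kcal/mol to -1.1 kcal/mol in eight of ten; this step is among those counted and lies at the upper end of that span. For a further step of this class, its reaction energy at M06-2X/def2-TZVP less 1.4 kcal/mol stands for the one at ωB97M-V/def2-TZVP, with a margin of 0.4 kcal/mol, that span's farthest reach from its median; the margin is on the shift between the two levels alone, not on how accurate either level is. Worked on this step, -15.3 kcal/mol less 1.4 kcal/mol makes -16.7 kcal/mol, against -16.4 kcal/mol at ωB97M-V/def2-TZVP; 0.3 kcal/mol apart, inside the margin.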